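`FC(F)(F)[C:8]([CH:3]=[C:1]=[O:5])=[O:9].Fc1ccc([C:4]#[CH:10])cc1>>Fc1ccc(-[c:4]2[c:1](=[O:5])[cH:3][c:8](C(F)(F)F)[o:9][cH:10]2)cc1`

`Cl[C:8]([CH:3]=[C:1]=[O:5])=[O:9].Fc1ccc([C:4]#[CH:10])cc1>>Fc1ccc(-[c:4]2[c:1](=[O:5])[cH:3][c:8](Cl)[o:9][cH:10]2)cc1`

Each of the two reactions drawn here, read from left to right, is a [4+2] cycloaddition of an alpha-oxoketene with an alkyne to a 4H-pyran-4-one.

The single change between the two structures is the group on C8: the trifluoromethyl member carries a trifluoromethyl group there, the chloro member a chlorine atom. In each alpha-oxoketene, C8 holds the carbonyl oxygen O9 and is bonded to C3, a carbon bearing one hydrogen. C3 is doubly bonded to C1, and C1 is doubly bonded to O5, which completes the ketene unit. The partner is the same in both members: a terminal alkyne whose triple bond joins C4, bearing a para-fluorophenyl group, to C10, bearing a hydrogen. Two bonds form in both reactions, O9-C10 and C1-C4, and no bond breaks. In the same step, C8-C3 rises to a double bond, O9-C8 drops to a single bond, C3-C1 drops to a single bond, and C10-C4 drops to a double bond. C8 is none of the four atoms joined by the new bonds; it is directly bonded to O9, one end of O9-C10. Each product holds a six-membered ring of five carbons and one oxygen. On that ring, O5 remains as the carbonyl oxygen on C1, the para-fluorophenyl group stands on C4, hydrogens stand on C3 and C10, and the varied group stands on C8, beside the ring oxygen O9.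

Every barrier below is computed at B3LYP-D3(BJ)/def2-SVP in the gas phase; two barriers that lie 1.0 kcal/mol or less apart count as too close to call; a barrier means, for both members, the height above the separated molecules; both kinds of energy are computed on one set of geometries, optimised at B3LYP-D3(BJ)/def2-SVP, with the harmonic frequencies from there; 298.15 K and 1 atm, ideal gas, are the conditions of the free energies; at the saddle point the two molecules move as one: of two molecules' translation and rotation only one molecule's is left, and the free energy counts that loss where the electronic energy does not.

In electronic energy the barrier is 16.0 kcal/mol for the trifluoromethyl member and 20.3 kcal/mol for the chloro member; the trifluoromethyl member's is the lower by 4.3 kcal/mol.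

In free energy, the trifluoromethyl member has a barrier of 29.2 kcal/mol and the chloro member one of 33.1 kcal/mol; the trifluoromethyl member's is the lower by 3.9 kcal/mol.

The change from electronic energy to free energy moves the trifluoromethyl member's barrier by +13.2 kcal/mol and the chloro member's by +12.8 kcal/mol; taken as the chloro member's barrier less the trifluoromethyl member's, the gap is +4.3 kcal/mol in electronic energy and +3.9 kcal/mol in free energy, a move of 0.4 kcal/mol.

With 301 pairs of 218 reactions of this class counted, 12.7 kcal/mol is the median size of a barrier's move and 0.5 kcal/mol that of a gap's; eight of ten gaps move by 0.8 kcal/mol or less; where the gap is called in electronic energy, in 196 pairs, the order holds in free energy in 170, turns in none and is too close to call in 26; this pair is one of those counted.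

If a further pair of this class is in question, the gap in free energy is usually found within 0.8 kcal/mol of the gap in electronic energy; a barrier by itself moves by 12.7 kcal/mol in the median, at least twice as far as a gap (0.5 kcal/mol); the 0.8 kcal/mol comes from the spread of the gaps' moves and says nothing of the error of the harmonic treatment.

Here the gap moves by 0.4 kcal/mol, which is within the allowance of 0.8 kcal/mol; and the order stands: the lower barrier is the trifluoromethyl member's in electronic energy and in free energy.

How often such an estimate holds was counted on some computed cases of the class; for further cases it may hold less often.

Outside that comparison, on the same geometries, the more reliable ωB97M-V/def2-TZVP gives electronic barriers of 23.7 kcal/mol for the trifluoromethyl member and 27.4 kcal/mol for the chloro member.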